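`Fc1ccccc1[C:1]#[N+:5][O-:8].CS[CH:6]=[CH2:2]`

Two bonds have to be made: C1-C6 forms between the two partners, and so does O8-C2. Nothing is marked as breaking outright. The reaction as drawn is `Fc1ccccc1[C:1]#[N+:5][O-:8].CS[CH:6]=[CH2:2]>>CS[C@@H:6]1[C:1](c2ccccc2F)=[N:5][O:8][CH2:2]1`.

What does each partner bring? The one, `Fc1ccccc1[C:1]#[N+:5][O-:8]`, carries a chain of three reacting atoms: C1, which bears the fluorophenyl ring, then N5 with a formal positive charge, then O8 with a formal negative charge. The other, `CS[CH:6]=[CH2:2]`, is an alkene whose C6 bears the methylthio group, while C2 is the unsubstituted methylene end.

What becomes of the multiple bonds? In the drawn product `CS[C@@H:6]1[C:1](c2ccccc2F)=[N:5][O:8][CH2:2]1` the triple bond C1-N5 drops to a double bond, and the double bond C6-C2 drops to a single bond. C1, N5, O8, C2 and C6 end up as the members of a five-membered ring, with the methylthio group on the carbon next to C1. At the saddle point the reacting atoms likewise form a ring of five atoms.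

That leaves open what the drawing cannot tell. How high is the climb? Where on the path does the transition state lie? Do the bonds change in one go, or is there a pause on the way? And where do the atoms stand at chosen places between the two ends?

Two conventions are needed for the walk along the path. On the energies, what follows is electronic energy at B3LYP-D3(BJ)/def2-SVP in the gas phase wherever nothing else is named, with each barrier counted from the complex of the two partners. On the bonding, charges are IAO charges and bond orders are Wiberg bond orders in the IAO basis.

How high is the climb? The calculation finds a barrier in electronic energy above the complex of the two partners at B3LYP-D3(BJ)/def2-SVP in the gas phase that comes to 20.4 kcal/mol. A second treatment of the same geometries yields a barrier in electronic energy above the complex of the two partners at ωB97M-V/def2-TZVP//B3LYP-D3(BJ)/def2-SVP in the gas phase that comes to 22.6 kcal/mol.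

Where is the top of this climb? In the computed path, the transition state lies at 37% of the stretch of the path in which the bonds change. Furthermore, judged by how far the bond changes have come, the transition state is early.

Is there any pause on the way? The answer of the calculation is that along the path the bonds change in one stage.

How do the two contacts look beyond the top, in the middle of the stretch? There the things to look at are the two distances across the closing ring and the bond order that each has gathered: at 52% of the stretch of the path in which the bonds change the electronic energy at B3LYP-D3(BJ)/def2-SVP in the gas phase is 17.3 kcal/mol above the complex of the two partners, with C1-C6 at 2.04 Å (bond order 0.53), O8-C2 at 2.09 Å (0.44).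

When does each new bond reach its midpoint? For the carbon-carbon contact, C1-C6 is half changed at 50% of the stretch of the path in which the bonds change. For the oxygen-carbon contact, O8-C2 is half changed at 54% of that stretch.

What remains to be looked at is the product end of the stretch. The same two distances are worth reading again, along with the position of the energy relative to the complex of the two partners: at 95% of the stretch of the path in which the bonds change the electronic energy at B3LYP-D3(BJ)/def2-SVP in the gas phase is 19.5 kcal/mol below the complex of the two partners, with C1-C6 at 1.62 Å (bond order 0.94), O8-C2 at 1.63 Å (0.84).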